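`C[B:4](C)[C@H:1]1[CH:5]=[CH:7][CH:6]=[C:8]1c1cc(F)cc(F)c1>>C[B:4](C)[C@@H:5]1[CH:1]=[C:8](c2cc(F)cc(F)c2)[CH:6]=[CH:7]1`

`C[B:4](C)[C@H:1]1[CH:5]=[CH:7][CH:6]=[C:8]1C1CC1>>C[B:4](C)[C@@H:5]1[CH:1]=[C:8](C2CC2)[CH:6]=[CH:7]1`

Taken from left to right as drawn, the one reaction is a [1,5]-sigmatropic shift of a boryl group around a cyclopentadiene ring and so is the other.

Same in both reactions: a five-membered carbon ring with ring atoms C1, C5, C6, C7 and C8, and a dimethylboryl group attached through B4. The left-hand side of each reaction is a cyclopentadiene with B4 on C1, the one saturated ring carbon, and ring double bonds C5-C7 and C6-C8. The right-hand side is again a cyclopentadiene, but now B4 sits on C5, which has become the saturated ring carbon.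

Bond changes, the same for both members: B4-C5 forms and B4-C1 breaks. In the ring, C1-C8 rises to a double bond, C7-C6 rises to a double bond, C5-C7 drops to a single bond, and C6-C8 drops to a single bond.

The one thing that differs is the group on C8: a 3,5-difluorophenyl ring in the 3,5-difluorophenyl member, a three-membered carbocycle in the cyclopropyl member. Note for later: the group sits directly on an atom whose bonds change, on both sides of the arrow. On the left-hand side, C8 is bonded to C1, the carbon carrying boron. On the right-hand side, C1 stands between C8 and C5, the carbon carrying boron, and C8 has no bond to C5.

Two reaction energies within 1.0 kcal/mol of each other are too close to call; otherwise the more negative one is named as the lower; right-hand side less left-hand side, taken between the reactant and the product, each at its lowest located minimum: that is either member's reaction energy; the same structures, those optimised in the gas phase, are used in both media; only the medium changes; the reaction energies stay electronic and at B3LYP-D3(BJ)/def2-SVP.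

Taken in the gas phase, the reaction energy is 2.7 kcal/mol in the 3,5-difluorophenyl member's case and 1.1 kcal/mol in the cyclopropyl member's: the cyclopropyl member is lower in reaction energy by 1.6 kcal/mol.

In a conductor-like polarizable continuum model of acetonitrile, 2.7 kcal/mol is computed as the reaction energy of the 3,5-difluorophenyl member, 1.3 kcal/mol as that of the cyclopropyl member, so that the cyclopropyl member lies 1.4 kcal/mol lower.

The cyclopropyl member's reaction energy less the 3,5-difluorophenyl member's equals the energy of an exchange on paper, in which the cyclopropyl member's reaction runs forwards and the 3,5-difluorophenyl member's backwards.

The 3,5-difluorophenyl member's reaction energy shifts by 0.0 kcal/mol between the gas phase and the conductor-like model of acetonitrile; the cyclopropyl member's shifts by +0.2 kcal/mol; the difference was -1.6 kcal/mol and becomes -1.4 kcal/mol: a change of 0.2 kcal/mol.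

In this class, where 65 pairs of 50 reactions are counted, a reaction energy shifts by 0.2 kcal/mol in the median, a difference by 0.3 kcal/mol (sizes only); eight in ten differences change by 0.9 kcal/mol at most; ranking is possible in the gas phase for 47 pairs: in the conductor-like model of acetonitrile the ranking comes out the same in 46, opposite in none, too close to call in 1; this pair is part of that count.

Looking ahead to the next pair of this class, the difference in the conductor-like model of acetonitrile can be put equal to the one in the gas phase, a rule that is off by 0.9 kcal/mol or less eight times out of ten; the lower member stays the lower in 46 of 47 pairs that can be ranked; here the difference is no steadier than a single reaction energy, whose median shift is 0.2 kcal/mol against 0.3 kcal/mol; what is measured is the change of medium, not the error of the continuum model.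

For this pair the rule is off by 0.2 kcal/mol, a miss within the 0.9 kcal/mol that covers eight pairs in ten; in the gas phase as in the conductor-like model of acetonitrile, the lower reaction energy belongs to the cyclopropyl member.

How often such an estimate holds was counted on some computed cases of the class; for further cases it may hold less often.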